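`C/[N+:4]([O-:9])=[CH:8]/C1CC1.NC(=O)[CH:6]=[CH2:1]`

You have to make C8-C1 and O9-C6 in this step, so look for those four atoms in the reaction as drawn: `C/[N+:4]([O-:9])=[CH:8]/C1CC1.NC(=O)[CH:6]=[CH2:1]>>C[N:4]1[O:9][C@H:6](C(N)=O)[CH2:1][C@@H:8]1C1CC1`.

As drawn, from left to right, this step is a 1,3-dipolar cycloaddition of a nitrone to an alkene.

What stands on the left? The nitrone `C/[N+:4]([O-:9])=[CH:8]/C1CC1` has a formal positive charge on N4, which bears a methyl group, and a formal negative charge on O9. N4 is double-bonded to C8, and C8 carries one hydrogen and a cyclopropyl group. Its partner is acrylamide, `NC(=O)[CH:6]=[CH2:1]`, where C1 is a methylene end, double-bonded to C6, and C6 carries one hydrogen and the carbamoyl group.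

And on the right? You find a single molecule, `C[N:4]1[O:9][C@H:6](C(N)=O)[CH2:1][C@@H:8]1C1CC1`, with a five-membered ring. C8-C1 forms and O9-C6 forms. Which bonds are gone? No link between two atoms is lost outright, but C8-N4 drops to a single bond, and C1-C6 drops to a single bond. N4 and O9 carry no formal charge on this side. C1 is now a methylene between C6 and C8. The carbamoyl group stands on C6 and the cyclopropyl group on C8, and both of these ring carbons are drawn as stereocentres, each with one hydrogen.

A reaction energy is the difference between the separate, relaxed molecules of the two sides; the energies are electronic, in the gas phase; one set of geometries, optimised at B3LYP-D3(BJ)/def2-SVP, serves both levels.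

This step's reaction energy is -35.0 kcal/mol at M06-2X/def2-TZVP and -37.1 kcal/mol at ωB97M-V/def2-TZVP: a shift of -2.1 kcal/mol.

Among the 482 steps counted for this class, the median shift is -1.6 kcal/mol and eight of ten fall between -2.5 kcal/mol and -0.8 kcal/mol; this step is among those counted and lies inside that span.

For a further step of this class, the reaction energy at ωB97M-V/def2-TZVP is estimated as the one at M06-2X/def2-TZVP less 1.6 kcal/mol, give or take 0.9 kcal/mol, as far as that span reaches from the median; the margin tells how well the one level can stand in for the other in this class, not how accurate either is.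

Applied to this step, the rule turns -35.0 kcal/mol into -36.6 kcal/mol (less 1.6 kcal/mol); the value computed at ωB97M-V/def2-TZVP is -37.1 kcal/mol; 0.5 kcal/mol apart, inside the margin.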